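`CC[C:6]#[N+:2][O-:3].CCS(=O)(=O)[C:7]#[N:9]`

Which bonds have to be made between C6, N9, O3 and C7, and which have to be broken? Read them off the drawing: `CC[C:6]#[N+:2][O-:3].CCS(=O)(=O)[C:7]#[N:9]>>CCS(=O)(=O)[c:7]1[o:3][n:2][c:6](CC)[n:9]1`. The step drawn here, read from left to right, is a 1,3-dipolar cycloaddition of a nitrile oxide to a cyano group.

On the left you have two molecules. One is the nitrile oxide `CC[C:6]#[N+:2][O-:3]`: C6 is triple-bonded to N2, and N2 carries O3, with a formal plus charge on N2 and a formal minus charge on O3. The other is the sulfonyl cyanide `CCS(=O)(=O)[C:7]#[N:9]`, in which C7 is triple-bonded to N9. On the right you have a single molecule, `CC[c:6]1[n:2][o:3][c:7](S(=O)(=O)CC)[n:9]1`. What is new there? C6-N9 forms and O3-C7 forms, and these two new bonds close a five-membered ring of O3, N2, C6, N9 and C7. What is gone? The drawing parts no pair of bonded atoms; gone are the triple bonds of C6-N2 and N9-C7, each a ring bond in the product, and the two formal charges. And what sits at the reacting atoms? C6 bears an ethyl group. C7 bears an ethylsulfonyl group, whose sulfur carries two oxygens. N9 and O3 have no substituent at all.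

One set of geometries, optimised at B3LYP-D3(BJ)/def2-SVP, serves both levels; each reaction energy is taken between the separate, relaxed molecules of the two sides; the comparison is of electronic energies in the gas phase. From B3LYP/def2-SVP to B3LYP-D3(BJ)/def2-SVP this step's reaction energy goes from -54.3 kcal/mol to -59.6 kcal/mol: a shift of -5.3 kcal/mol. Over 67 counted steps of this class, the shift has a median of -4.4 kcal/mol, eight of ten from -5.0 kcal/mol to -3.7 kcal/mol; this step is not among those counted; it lies under that span. As to a further step of the class, take 4.4 kcal/mol off its reaction energy at B3LYP/def2-SVP to estimate the one at B3LYP-D3(BJ)/def2-SVP, allowing 0.7 kcal/mol, as far as that span reaches from the median; what the margin covers is the shift's spread among the counted steps, not the error of either level. Applied to this step, the rule turns -54.3 kcal/mol into -58.7 kcal/mol (less 4.4 kcal/mol); the calculation at B3LYP-D3(BJ)/def2-SVP has -59.6 kcal/mol, a gap of 0.9 kcal/mol, outside the margin; the rule aside, 5.3 kcal/mol separates the value at B3LYP/def2-SVP from the value at B3LYP-D3(BJ)/def2-SVP.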